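`C[N:2]=[CH2:4].C=[CH:1][NH:3]N`

The bonds to make and break run between the labelled atoms C1, N2, N3 and C4: `C[N:2]=[CH2:4].C=[CH:1][NH:3]N>>C=[CH:1][N:2](C)[CH2:4][NH:3]N`. In this step two carbon-nitrogen bonds form, a carbon-nitrogen bond breaks and a carbon-nitrogen double bond becomes a single bond; the steps of its class, steps that start from two molecules, taken from a public data set and computed anew, all share this pattern of bonds between the same elements. Membership goes by the changing bonds and by which of them share an atom, not by what else the molecules bear; the largest member has 10 non-hydrogen atoms. One molecule is `[CH2:4]=[N:2]C`, a small imine. Its nitrogen, N2, carries a methyl group and no hydrogen, and it is double-bonded to C4, a methylene end with two hydrogens. The other molecule is `C=[CH:1][NH:3]N`, a vinyl hydrazine. C1 is the inner carbon of the vinyl group: it carries one hydrogen, has a double bond to a methylene end, and is joined to N3. N3 carries one hydrogen and an amino group. Neither molecule bears a formal charge as drawn. Two bonds form and one breaks. N3-C1 breaks, and N2-C1 forms in its place, with C1 as the carbon that changes partners. C4-N3 forms on the other side, and C4-N2 drops to a single bond. At the saddle point the reacting atoms C1, N2, C4 and N3 form a ring of four atoms. In the product `C=[CH:1][N:2](C)[CH2:4][NH:3]N`, the new bonds leave N2 bearing the methyl group, the vinyl group and C4, while C4 is a methylene link between N2 and N3, and N3 bears C4, a hydrogen and the amino group. One level throughout, B3LYP-D3(BJ)/def2-SVP, geometries and harmonic frequencies included; 298.15 K, ideal gases at 1 atm each; in this class two molecules meet at the saddle point; each barrier is taken from the separated molecules. From electronic to Gibbs free energy a barrier adds three changes: zero-point energy, thermal enthalpy, and entropy times minus the temperature. In free energy the barrier of this step reads 64.9 kcal/mol, in electronic energy 51.0 kcal/mol: they differ by the correction, +13.9 kcal/mol. At the saddle point the two partners travel and tumble as one body; the free motion that is lost shows in the entropy term, +13.4 kcal/mol by itself. In the 102 steps counted for this class the median correction is +13.9 kcal/mol, four in five from +12.0 kcal/mol to +15.1 kcal/mol; this step's correction lies inside that range. For a further step of the class: its electronic barrier plus 13.9 kcal/mol, margin 1.9 kcal/mol: enough in at least four of five counted steps. 51.0 kcal/mol plus 13.9 kcal/mol makes 64.9 kcal/mol; computed: 64.9 kcal/mol; the gap, 0.0 kcal/mol, lies inside the margin.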